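`Cc1cc(-c2ccccn2)c[c:9]([N:3]=[N+:1]=[N-:8])[n:2]1`

The pyridine ring of the reacting molecule has N2 flanked by two carbons: C9, which carries the azide chain N3, N1, N8, and a carbon bearing a methyl group. A pyridyl group stands on the ring carbon para to N2. The step as drawn is `Cc1cc(-c2ccccn2)c[c:9]([N:3]=[N+:1]=[N-:8])[n:2]1>>Cc1cc(-c2ccccn2)c[c:9]2[n:3][n:1][n:8][n:2]12`. The step drawn here, read from left to right, is an azide-tetrazole ring closure. The one bond that must form is N2-N8, and none has to break. The product carries a five-membered ring of four nitrogens and one carbon, fused to the six-membered ring.

From these structures, the forecaster pictured a motion of mostly in-plane bending of the azide, and it expected a long forming bond at the transition state. The forecaster reasoned that the methyl group should make the lone pair of N2 a little more available. The forecaster expected the pyridyl group to make N2 a poorer nucleophile and N8 a little more electrophilic. The forecaster judged that these effects would roughly cancel. A small entropic penalty in the free energy was also expected from the tightening of vibrations.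

The optimised transition state, with a single imaginary frequency of 261i cm-1, has N2-N8 measuring 2.01 Å at the transition state. The forecast of 2.05 Å for N2-N8 came out 0.04 Å too long, which counts as a hit. In the closed ring, the same bond comes to N2-N8 measuring 1.35 Å at the product end of the path.

The charges are IAO charges and the bond orders are of Wiberg's kind, in the IAO basis, at B3LYP-D3(BJ)/def2-SVP. How far has each bond come? The transition state shows an N2-N8 bond order of 0.43 at the transition state, along with a C9-N3 bond order of 1.16 and an N1-N8 bond order of 2.10. N2-N8 has made 35% of its change in bond order, and this is an early transition state. The path has a single stage.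

What happens to the charge at the two atoms of the new bond? At the ring end, the calculation places a charge of -0.33 e on N2 at the reactant end of the path and then a charge of -0.20 e on N2 at the transition state. At the azide end, the corresponding pair is a charge of -0.14 e on N8 at the reactant end of the path and then a charge of -0.08 e on N8 at the transition state.

How high is the climb? In what follows, unless something else is named, barriers are counted from the minimum at the reactant end of the path and given in free energy (harmonic, 1 atm), in the gas phase, at ωB97M-V/def2-TZVP//B3LYP-D3(BJ)/def2-SVP. The calculation gives a barrier of 19.7 kcal/mol above the minimum at the reactant end of the path, in free energy (harmonic, 1 atm) at ωB97M-V/def2-TZVP//B3LYP-D3(BJ)/def2-SVP in the gas phase. The blind forecast of 22.0 kcal/mol for the barrier in free energy (harmonic, 1 atm) above the minimum at the reactant end of the path at ωB97M-V/def2-TZVP//B3LYP-D3(BJ)/def2-SVP in the gas phase came out 2.3 kcal/mol too high. The step ends with a reaction energy of -4.1 kcal/mol between the minima at the two ends of the path, in free energy (harmonic, 1 atm) at ωB97M-V/def2-TZVP//B3LYP-D3(BJ)/def2-SVP in the gas phase.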